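Bonds to make in `C[N:7]=[N+:6]=[N-:4].CC(=O)c1ccc([C:8]#[CH:1])cc1>>CC(=O)c1ccc(-[c:8]2[n:4][n:6][n:7](C)[cH:1]2)cc1`: N7-C1 and N4-C8. Bonds to break: none. Every pair of atoms joined on the left stays joined on the right. Reading the azide from end to end, N7 carries the methyl group, N6 is the middle nitrogen with the formal plus charge, and N4 is the terminal nitrogen with the formal minus charge. On the alkyne, C1 is the terminal carbon with its hydrogen, and C8 carries the benzene ring with its acetyl group. In the product, N7-C1 and N4-C8 close a five-membered ring of C8, N4, N6, N7 and C1, with the three nitrogens in a row. Along the path, the computed order of N7-N6, N6-N4 and C1-C8 goes down.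

As drawn, from left to right, this step is a 1,3-dipolar cycloaddition of an azide to an alkyne.

The geometries come from B3LYP-D3(BJ)/def2-SVP: the saddle point and the minima on both sides were optimised there, and at the saddle point the reacting atoms form a ring of five atoms. Every other level in these notes is a single point on those structures.

Open questions for later me: how high is the barrier at the geometry's own level, what does the whole step release, and how far does each number differ from level to level?

Convention for these notes: unless something else is named, an energy here is an electronic energy at B3LYP-D3(BJ)/def2-SVP in the gas phase and a barrier is counted from the separated molecules. The calculation gives a barrier of 14.5 kcal/mol at B3LYP-D3(BJ)/def2-SVP in the gas phase, in electronic energy, above the separated molecules. For the whole step, from azide and alkyne to the ring, it has a reaction energy of -76.6 kcal/mol at B3LYP-D3(BJ)/def2-SVP in the gas phase, in electronic energy, between the separate, relaxed molecules of the two sides.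

Next, swap the functional and keep the basis set. That single point gives a barrier of 14.2 kcal/mol at PBE0-D3(BJ)/def2-SVP//B3LYP-D3(BJ)/def2-SVP in the gas phase, in electronic energy, above the separated molecules. Its value for the whole step is a reaction energy of -86.3 kcal/mol at PBE0-D3(BJ)/def2-SVP//B3LYP-D3(BJ)/def2-SVP in the gas phase, in electronic energy, between the separate, relaxed molecules of the two sides. As for the shift, in electronic energy in the gas phase, the change from B3LYP-D3(BJ)/def2-SVP to PBE0-D3(BJ)/def2-SVP//B3LYP-D3(BJ)/def2-SVP moves the barrier, counted from the separated molecules, by 0.3 kcal/mol: the two values count as about the same.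

Last, change functional and basis set at once. This single point comes to a barrier of 20.0 kcal/mol at ωB97M-V/def2-TZVP//B3LYP-D3(BJ)/def2-SVP in the gas phase, in electronic energy, above the separated molecules. For the whole step it returns a reaction energy of -76.7 kcal/mol at ωB97M-V/def2-TZVP//B3LYP-D3(BJ)/def2-SVP in the gas phase, in electronic energy, between the separate, relaxed molecules of the two sides. And the shift once again: in electronic energy in the gas phase, the change from B3LYP-D3(BJ)/def2-SVP to ωB97M-V/def2-TZVP//B3LYP-D3(BJ)/def2-SVP raises the barrier, counted from the separated molecules, by 5.5 kcal/mol.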